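What can the structures tell me about this step, atom by atom, before any numbers come in?

Begin with the drawing: `CC(C)(Br)[C:3]#[CH:7].C[BH:6]C>>CC(C)(Br)[C:3](=[CH2:7])[B:6](C)C`. As drawn, from left to right, this step is a hydroboration of an alkyne by a free monomeric borane, boron and hydrogen adding to one side over four centres.

On the left stand two molecules. One is an alkyne whose triple bond runs between C3 and C7: C7 is the end carbon and bears one hydrogen, and C3 is joined to a carbon that holds a bromine atom and two methyl groups. The other is the borane, whose boron atom B6 bears two methyl groups and the hydrogen H6. On the right stands one molecule, an alkene with a boron substituent. Two new bonds appear on that side. C3-B6 forms, which places the boron on the inner carbon of the former alkyne, next to the carbon that holds the bromine. C7-H6 forms, which places H6 on the end carbon and makes C7 a methylene end. One bond is gone: B6-H6 breaks. C3-C7 is triple on the left and double on the right.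

Each reaction energy is the difference between the separate, relaxed molecules of the two sides: what the product side has, less what the reactant side has; geometries, harmonic frequencies and energies are all computed at B3LYP-D3(BJ)/def2-SVP in the gas phase; throughout this class two molecules become one; each species counts as an ideal gas at 1 atm, 298.15 K. For this step the calculation gives a reaction energy of -52.6 kcal/mol in electronic energy and of -36.0 kcal/mol in free energy: its correction is +16.6 kcal/mol. By itself the entropy term is +12.8 kcal/mol: of two molecules' translation and rotation only one molecule's is left in the product; the rest of the correction, +3.8 kcal/mol, is zero-point energy and thermal enthalpy. Leaving the class aside and counting all 22,021 computed steps in which two molecules become one, none larger than 28 non-hydrogen atoms, around a median of +18.1 kcal/mol, four in five of the corrections lie from +16.1 kcal/mol to +19.7 kcal/mol; where no class is known, add 18.1 kcal/mol to the electronic reaction energy and keep a margin of 2.0 kcal/mol. The margin is too narrow for some kinds of joining, though, whose correction is only about 15 kcal/mol. Narrowed to this class (104 counted steps) the median correction is +15.4 kcal/mol and four in five fall between +13.8 kcal/mol and +16.6 kcal/mol; the step told here stands at the upper end of that range. The finer rule puts the reaction energy in free energy of a further step of the class at its electronic reaction energy plus 15.4 kcal/mol, margin 1.6 kcal/mol, that range's farthest reach from its median; the two margins come from how far the corrections scatter; the error of the level itself is in neither. Worked on this step, the rule by the count of molecules gives -34.5 kcal/mol; computed: -36.0 kcal/mol; 1.5 kcal/mol apart, inside the count's margin of 2.0 kcal/mol. The class's rule on this step: -52.6 kcal/mol plus 15.4 kcal/mol gives -37.2 kcal/mol, 1.2 kcal/mol from the computed -36.0 kcal/mol, inside the class's margin of 1.6 kcal/mol; the nearer estimate is the class's.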